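`CC[N+:5](=[CH2:4])[O-:6].CC(=O)N(C)C[C:3]#[CH:2]`

We start with the ring of five reacting atoms at the saddle point: C4, C2, C3, O6 and N5. Let us write the step on the board, reading each side atom by atom: `CC[N+:5](=[CH2:4])[O-:6].CC(=O)N(C)C[C:3]#[CH:2]>>CC[N:5]1[CH2:4][CH:2]=[C:3](CN(C)C(C)=O)[O:6]1`. On the left, the first molecule has C4 as a methylene end, double-bonded to N5. N5 carries the ethyl group and a formal positive charge, and O6 sits on N5 with a formal negative charge. The second molecule has a triple bond between C2, the terminal carbon with its hydrogen, and C3, which carries the methylene group leading to the amide nitrogen. Reading across to the right, C4-C2 forms and O6-C3 forms. C4-N5 drops to a single bond, and C2-C3 drops to a double bond. The product is a five-membered ring of N5, C4, C2, C3 and O6, with the side chain still on C3 and the ethyl group still on N5.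

As drawn, from left to right, this step is a 1,3-dipolar cycloaddition of a nitrone to an alkyne.

The saddle point and the minima on both sides are optimised at one level, B3LYP-D3(BJ)/def2-SVP, and every other level is a single point on those structures. How high is the barrier, what does the reaction energy come to, and how far does each number differ from one level to the next? The level is B3LYP-D3(BJ)/def2-SVP in the gas phase, the energies are given in electronic energy and a barrier is counted from the separated molecules, unless something else is named. At the level of the geometry, the climb comes out as a barrier of 2.8 kcal/mol above the separated molecules, in electronic energy at B3LYP-D3(BJ)/def2-SVP in the gas phase. Between the two sides of the board we write a reaction energy that comes to -53.9 kcal/mol between the separate, relaxed molecules of the two sides, in electronic energy at B3LYP-D3(BJ)/def2-SVP in the gas phase.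

Next we set the dispersion term aside. The calculation now gives a barrier of 12.0 kcal/mol above the separated molecules, in electronic energy at B3LYP/def2-SVP//B3LYP-D3(BJ)/def2-SVP in the gas phase. For the two sides we write a reaction energy that comes to -45.2 kcal/mol between the separate, relaxed molecules of the two sides, in electronic energy at B3LYP/def2-SVP//B3LYP-D3(BJ)/def2-SVP in the gas phase. What is the dispersion term's own share at the saddle point? At B3LYP-D3(BJ)/def2-SVP, in electronic energy, the D3(BJ) dispersion term lowers the barrier, counted from the separated molecules, by 9.2 kcal/mol.

Now the dispersion term is back, and the basis set is the one thing we change. That brings us to a barrier of 9.6 kcal/mol above the separated molecules, in electronic energy at B3LYP-D3(BJ)/def2-TZVP//B3LYP-D3(BJ)/def2-SVP in the gas phase, and the two sides stand at a reaction energy that comes to -45.4 kcal/mol between the separate, relaxed molecules of the two sides, in electronic energy at B3LYP-D3(BJ)/def2-TZVP//B3LYP-D3(BJ)/def2-SVP in the gas phase. Set against our opening number, in electronic energy in the gas phase, the change from B3LYP-D3(BJ)/def2-SVP to B3LYP-D3(BJ)/def2-TZVP//B3LYP-D3(BJ)/def2-SVP raises the barrier, counted from the separated molecules, by 6.8 kcal/mol.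

Two levels remain on our list, each with a functional of its own. The next entry on the board is a barrier of 8.3 kcal/mol above the separated molecules, in electronic energy at M06-2X/6-311+G(d,p)//B3LYP-D3(BJ)/def2-SVP in the gas phase. Beside it we put a reaction energy that comes to -52.8 kcal/mol between the separate, relaxed molecules of the two sides, in electronic energy at M06-2X/6-311+G(d,p)//B3LYP-D3(BJ)/def2-SVP in the gas phase. Against the opening number again, in electronic energy in the gas phase, the change from B3LYP-D3(BJ)/def2-SVP to M06-2X/6-311+G(d,p)//B3LYP-D3(BJ)/def2-SVP raises the barrier, counted from the separated molecules, by 5.5 kcal/mol.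

The last entry is a barrier of 9.3 kcal/mol above the separated molecules, in electronic energy at ωB97M-V/def2-TZVP//B3LYP-D3(BJ)/def2-SVP in the gas phase. Its partner on the board is a reaction energy that comes to -53.5 kcal/mol between the separate, relaxed molecules of the two sides, in electronic energy at ωB97M-V/def2-TZVP//B3LYP-D3(BJ)/def2-SVP in the gas phase. One line closes the list: in electronic energy in the gas phase, the change from B3LYP-D3(BJ)/def2-SVP to ωB97M-V/def2-TZVP//B3LYP-D3(BJ)/def2-SVP raises the barrier, counted from the separated molecules, by 6.5 kcal/mol.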